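What could the forecaster see? Two drawn molecules, the product, the bonds that change, and the method. It saw no number at all. I start where it started, with the structures.

Partner A is `[CH2:6]=[CH:5]/[CH:4]=[CH:2]/Cl`, which bears C2, C4, C5 and C6, and partner B is `N#C/[CH:1]=[CH:3]\C#N`, which bears C1 and C3. Partner A is a chain of four carbons with two double bonds, and the chlorine stands on C2. C6 is the methylene end of that chain. Partner B has one double bond, and each of its two carbons bears a cyano group. The product is `N#C[C@@H:3]1[C@H:2](Cl)[CH:4]=[CH:5][CH2:6][C@@H:1]1C#N`, a ring of six carbons. To get there, C6-C1 forms and C2-C3 forms. C6-C5, C4-C2 and C1-C3 each drop to a single bond. C5-C4 rises to a double bond. The reacting atoms make a ring of six at the saddle point, and the approach is endo.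

Now the forecaster's line of thought. The forecaster reasoned that the two cyano groups should make partner B a strong electron acceptor. It thought that chlorine on C2 would weaken partner A as a donor. From that pairing it expected a barrier of middling height. The forecaster argued that joining two molecules in the gas phase would add an entropy cost on top of the electronic barrier. That was how the guessed barrier was reached.

On the two new bonds, the forecaster reasoned that the two carbons of partner B would be alike, so any difference should come from partner A. It expected the chlorine-bearing end C2 to bond less readily than the unsubstituted end C6. So it guessed a shorter C6-C1 and a longer C2-C3 at the saddle point.

On the look of the saddle point, the forecaster judged that a weakened partner A would push it later and that a strengthened partner B would push it earlier. It expected the two pushes to cancel, and it guessed a central transition state.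

Now I go to the calculation, geometry before energy. The saddle point is a proper one, with a single imaginary frequency of 487i cm-1. I take the methylene end of partner A to begin with. The optimised structure has a C6-C1 distance of 2.17 Å at the transition state. The forecast of 2.20 Å for C6-C1 is 0.03 Å longer than the calculated value and counts as a hit. Then the chlorine end. There I find a C2-C3 distance of 2.32 Å. On this second contact, the forecast of 2.38 Å for C2-C3 is 0.06 Å longer than the calculated value and counts as a hit. For scale, the finished ring shows a C6-C1 distance of 1.54 Å at the product end of the path and a C2-C3 distance of 1.54 Å.

How much bonding is there in these contacts? I need a convention for that: bond orders are Wiberg bond orders in the IAO basis and charges are IAO charges, at B3LYP-D3(BJ)/def2-SVP. The two new bonds carry a bond order of 0.39 for C6-C1 at the transition state and a bond order of 0.31 for C2-C3. The old double bond of partner B stands at a bond order of 1.38 for C1-C3. Measured against the whole change, on average the two forming bonds stand at 36% of their change in bond order. The motion along the imaginary mode is shared between the two contacts: C6-C1 makes up 57% of the stretching of the two forming bonds in the imaginary mode. As a whole, the computed path reads simply: the path has a single stage. That brings me to where the saddle point lies. The blind forecast that the transition state would be central does not hold: the saddle point is early.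

What does it cost to reach that geometry? Energies need their convention too: what follows is free energy (low modes after Grimme, 1 atm) at ωB97M-V/def2-TZVP on geometries from B3LYP-D3(BJ)/def2-SVP in the gas phase wherever nothing else is named, with each barrier counted from the separated molecules. I split the electronic barrier into its parts, and the 19.7 kcal/mol of electronic energy to distort partner A, the 11.4 kcal/mol of electronic energy to distort partner B and the electronic interaction energy of -19.0 kcal/mol between them add up to the barrier of 12.1 kcal/mol in electronic energy above the separated molecules at B3LYP-D3(BJ)/def2-SVP in the gas phase. Then the end of the path. Ring closure comes with a reaction energy of -27.4 kcal/mol in free energy (low modes after Grimme, 1 atm) between the separate, relaxed molecules of the two sides at ωB97M-V/def2-TZVP//B3LYP-D3(BJ)/def2-SVP in the gas phase. What remains is the climb itself. The computed result is a 33.1 kcal/mol barrier in free energy (low modes after Grimme, 1 atm) above the separated molecules at ωB97M-V/def2-TZVP//B3LYP-D3(BJ)/def2-SVP in the gas phase. Against that value, the blind forecast of 26.0 kcal/mol for the barrier in free energy (low modes after Grimme, 1 atm) above the separated molecules at ωB97M-V/def2-TZVP//B3LYP-D3(BJ)/def2-SVP in the gas phase lies 7.1 kcal/mol under the calculated value.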